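`N#CC[N:6]=[N+:2]=[N-:3].c1ccc([C:9]#[CH:1])nc1`

On the left of the drawing, N6 of the azide carries a methylene group that ends in a cyano group, and C9 of the alkyne carries a pyridine ring, joined through the ring carbon next to the ring nitrogen: `N#CC[N:6]=[N+:2]=[N-:3].c1ccc([C:9]#[CH:1])nc1>>N#CC[n:6]1[n:2][n:3][cH:1][c:9]1-c1ccccn1`. As drawn, from left to right, this step is a 1,3-dipolar cycloaddition of an azide to an alkyne. The azide `N#CC[N:6]=[N+:2]=[N-:3]` is a chain of three nitrogens, N6, N2 and N3, with the positive formal charge on N2 and the negative one on N3. N3, the end of that chain, has no substituent. The alkyne `[CH:1]#[C:9]c1ccccn1` is terminal: C1 bears a hydrogen. The product `N#CC[n:6]1[n:2][n:3][cH:1][c:9]1-c1ccccn1` is a triazole, a five-membered ring of three nitrogen and two carbon atoms. Two bonds form, N6-C9 and N3-C1, and no bond breaks. The triple bond between C9 and C1 is gone from the product, where these two carbons are ring neighbours. The formal charges on N2 and N3 are gone too, and the product is drawn neutral. N6 is now bonded to N2, to C9 and to the methylene carbon. The methylene group and the pyridine ring stand on neighbouring ring atoms, N6 and C9.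

The geometries come from B3LYP-D3(BJ)/def2-SVP and stay the same at both levels; the comparison is of electronic energies in the gas phase; by reaction energy is meant the difference between the separate, relaxed molecules of the two sides. From B3LYP-D3(BJ)/def2-SVP to B3LYP-D3(BJ)/def2-TZVP this step's reaction energy goes from -80.3 kcal/mol to -71.1 kcal/mol: the reaction energy shifts by +9.2 kcal/mol. For this class (427 counted steps), the shift has a median of +8.2 kcal/mol, eight of ten from +7.1 kcal/mol to +9.3 kcal/mol; this step is among those counted and lies inside that span. For a further step in this class, the class's rule gives that step's reaction energy at B3LYP-D3(BJ)/def2-TZVP as the one at B3LYP-D3(BJ)/def2-SVP plus 8.2 kcal/mol, with a margin of 1.1 kcal/mol, as far as that span reaches from the median; the margin tells how well the one level can stand in for the other in this class, not how accurate either is. Worked on this step, -80.3 kcal/mol plus 8.2 kcal/mol makes -72.1 kcal/mol; the value computed at B3LYP-D3(BJ)/def2-TZVP is -71.1 kcal/mol; the difference, 1.0 kcal/mol, is inside the margin.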